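The reactant `[H]/[N:2]=[CH:5]/C(C)[CH:3](N)[NH2:6]` carries an imine at one end: N2 is doubly bonded to C5, and C5 bears one hydrogen. C5 is joined to a carbon that holds a methyl group, and that carbon is joined to C3. C3 bears the hydrogen H3 and two amino groups, one of which is N6 with the hydrogen H6.

The product `[H]/[N:6]=[C:3](\N)C(C)[CH2:5][NH2:2]` has the pattern turned round. The former H3 now stands on C5 and the former H6 on N2. C3-H3 breaks and C5-H3 forms. N6-H6 breaks and N2-H6 forms. C3-N6 rises to a double bond, and C5-N2 drops to a single bond. The reacting atoms C3, H3, C5, N2, H6 and N6 make up a ring of six atoms at the transition state.

Two hydrogens travel, one between the two carbons and one between the two nitrogens. Do they travel at once or one after the other? Where on the path does the transition state lie? How high is it?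

Two conventions are needed for the walk along the path. On the bonds, by bond order is meant the Wiberg bond order in the IAO basis, by charge the IAO charge. On the energies, what follows is electronic energy at B3LYP-D3(BJ)/def2-SVP in the gas phase wherever nothing else is named, with each barrier counted from the minimum at the reactant end of the path.

The place to begin is near the start of the stretch, with a look at how H3 stands between C3 and C5 and how H6 stands between N6 and N2. In the calculation, at 4% of the stretch of the path in which the bonds change the electronic energy at B3LYP-D3(BJ)/def2-SVP in the gas phase is 25.1 kcal/mol above the minimum at the reactant end of the path, with C5-H3 at 1.95 Å (bond order 0.04), N2-H6 at 1.87 Å (0.08), C3-H3 at 1.17 Å (0.84), N6-H6 at 1.02 Å (0.84).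

Where does the top of the path come? The computed profile shows that the transition state comes at 40% of the stretch of the path in which the bonds change. By the measure of the bonds themselves, judged by how far the bond changes have come, the transition state is early.

How high is that top? The path's own profile has a barrier of 50.7 kcal/mol in electronic energy above the minimum at the reactant end of the path at B3LYP-D3(BJ)/def2-SVP in the gas phase. A single-point energy on the same geometries yields a barrier of 58.5 kcal/mol in electronic energy above the minimum at the reactant end of the path at ωB97M-V/def2-TZVP//B3LYP-D3(BJ)/def2-SVP in the gas phase.

Which of the two hydrogens has gone further at the top? For the pair of bonds that break, C3-H3 is further along than N6-H6 at the transition state. For the pair of bonds that form, C5-H3 is further along than N2-H6 at the transition state.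

Beyond the top, the thing to watch is H6, and where it stands between its two nitrogens once the bonds of H3 have been read. On the product side of the path, at 75% of the stretch of the path in which the bonds change the electronic energy at B3LYP-D3(BJ)/def2-SVP in the gas phase is 29.4 kcal/mol above the minimum at the reactant end of the path, with C5-H3 at 1.15 Å (bond order 0.88), N2-H6 at 1.41 Å (0.49), C3-H3 at 2.14 Å (0.02), N6-H6 at 1.30 Å (0.43).

That leaves the question of sequence over the whole path. For the two bonds of H6, along the path N6-H6 and N2-H6 change together. Between the carbon side and the nitrogen side, along the path C3-H3 changes before N6-H6, and along the path N2-H6 lags behind C5-H3.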